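The bonds to make and break can be read off `Fc1ccc([C:7]#[N+:8][CH2-:5])cc1.C[CH:3]=[O:2]>>C[C@H:3]1[C:7](c2ccc(F)cc2)=[N:8][CH2:5][O:2]1`: C7-C3 and C5-O2 are the two to make, and no bond is drawn as broken outright. The step drawn here, read from left to right, is a 1,3-dipolar cycloaddition of a nitrile ylide to a carbonyl group. On the left stands the ylide `[CH2-:5][N+:8]#[C:7]c1ccc(F)cc1`. C7 carries a benzene ring with fluorine para to it and is drawn triply bonded to N8, which bears a formal plus charge. N8 is also bonded to C5, a methylene end with a formal minus charge. The partner `C[CH:3]=[O:2]` is acetaldehyde: C3 carries a methyl group and one hydrogen and is doubly bonded to O2. On the right stands `C[C@@H:3]1[O:2][CH2:5][N:8]=[C:7]1c1ccc(F)cc1`, a neutral five-membered ring of C3, C7, N8, C5 and O2. C7-C3 joins the carbon bearing the aryl ring to the former carbonyl carbon, and C5-O2 joins the methylene end to the former carbonyl oxygen. C3-O2 drops to a single bond, and the triple bond of the ylide appears as a double bond in the ring. C3 now bears the methyl group, hydrogen, O2 and C7, and is drawn as a stereocentre with one configuration. One set of geometries, optimised at B3LYP-D3(BJ)/def2-SVP, serves both levels; a reaction energy is the difference between the separate, relaxed molecules of the two sides; all energies are electronic energies in the gas phase. This step's reaction energy reads -49.7 kcal/mol at B3LYP/def2-SVP and -55.9 kcal/mol at B3LYP-D3(BJ)/def2-SVP: the reaction energy shifts by -6.2 kcal/mol. Among the 51 steps counted for this class, the median shift is -7.0 kcal/mol, with eight of ten between -8.4 kcal/mol and -4.8 kcal/mol; this step is among those counted and lies inside that span. As to a further step of the class, the estimate of the reaction energy at B3LYP-D3(BJ)/def2-SVP is the value at B3LYP/def2-SVP less 7.0 kcal/mol, allowing 2.2 kcal/mol, as far as that span reaches from the median; such a margin covers the move from one level to the other and says nothing of the error left at the second. Applied to this step, the rule turns -49.7 kcal/mol into -56.7 kcal/mol (less 7.0 kcal/mol), against -55.9 kcal/mol at B3LYP-D3(BJ)/def2-SVP, a gap of 0.8 kcal/mol, inside the margin.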